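Look at the two molecules before you think about anything else. The dipole is `CC[N+:9](=[CH2:5])[O-:6]`. Its nitrogen N9 carries an ethyl group and a formal plus charge, O6 on that nitrogen carries a formal minus charge, and C5 is a bare methylene end. The alkene is `CC[CH:1]=[C:8](C)C`. What sits on its two ends? C1 holds an ethyl group and one hydrogen, while C8 holds two methyl groups and no hydrogen at all. You therefore have two different dipole ends facing two different alkene carbons.

How can these join? In one way, C5 meets C1 and O6 meets C8: `CC[N+:9](=[CH2:5])[O-:6].CC[CH:1]=[C:8](C)C>>CC[N:9]1[CH2:5][C@H:1](CC)[C:8](C)(C)[O:6]1`. In the other way, C5 meets C8 and O6 meets C1: `CC[N+:9](=[CH2:5])[O-:6].CC[CH:1]=[C:8](C)C>>CC[N:9]1[CH2:5][C:8](C)(C)[C@H:1](CC)[O:6]1`. Either way two new bonds form, C1-C8 drops to a single bond, and C5-N9 drops to a single bond. At the transition state the reacting atoms form a ring of five atoms. Each way of joining also comes in an endo and an exo form, with the same bonds. That gives four paths: the endo and exo ethyl-bearing carbon at carbon paths, and the exo and endo ethyl-bearing carbon at oxygen paths.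

What would you expect from these structures alone? The forecaster reasoned that joining C5 to C8 would pile substituents around the new bond. It expected O6 to bond comfortably to C8. The forecaster judged that the two paths with the ethyl-bearing carbon at carbon should lie below the two at oxygen. The forecaster pictured the alkene's ethyl group tucked under the ethyl group on N9 in the endo arrangement. It thought that exo should lie below endo in both pairs. The gap within a pair should be smaller than the gap between the pairs.

What follows is electronic energy at ωB97M-V/def2-TZVP on geometries from B3LYP-D3(BJ)/def2-SVP in the gas phase, with each barrier counted from the separated molecules, wherever nothing else is named. As to the ordering of the four paths, the blind forecast that the barriers would rise in the order the exo ethyl-bearing carbon at carbon path, the endo ethyl-bearing carbon at carbon path, the exo ethyl-bearing carbon at oxygen path and the endo ethyl-bearing carbon at oxygen path holds as far as the calculation tells them apart: in rising order of the barrier in electronic energy above the separated molecules at ωB97M-V/def2-TZVP//B3LYP-D3(BJ)/def2-SVP in the gas phase: the endo ethyl-bearing carbon at carbon path, 13.4 kcal/mol, and the exo ethyl-bearing carbon at oxygen path, 13.9 kcal/mol, and the exo ethyl-bearing carbon at carbon path, 14.3 kcal/mol, about the same; the endo ethyl-bearing carbon at oxygen path, 16.5 kcal/mol. At this level, though, the guess that the gap within a pair would be smaller than the gap between the pairs does not hold for the pair at oxygen.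

How far have the new bonds come at the transition states? The charges are IAO charges and the bond orders are of Wiberg's kind, in the IAO basis, at B3LYP-D3(BJ)/def2-SVP. The transition state is early in all four paths. Take the pair with the ethyl-bearing carbon at carbon. C5-C1 stands at 42% of its change in bond order at the transition state of the endo ethyl-bearing carbon at carbon path, and O6-C8 stands at 33% of its change in bond order. C5-C1 stands at 39% of its change in bond order at the transition state of the exo ethyl-bearing carbon at carbon path, and O6-C8 stands at 32% of its change in bond order. Now cross the fork, where the partners of C5 and O6 are exchanged. C5-C8 stands at 42% of its change in bond order at the transition state of the exo ethyl-bearing carbon at oxygen path, and O6-C1 stands at 35% of its change in bond order. C5-C8 stands at 42% of its change in bond order at the transition state of the endo ethyl-bearing carbon at oxygen path, and O6-C1 stands at 36% of its change in bond order.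

One more set of barriers belongs here. The calculation adds a barrier of 7.7 kcal/mol in electronic energy above the separated molecules at B3LYP-D3(BJ)/def2-SVP in the gas phase on the endo ethyl-bearing carbon at carbon path. Next comes a barrier of 9.0 kcal/mol in electronic energy above the separated molecules at B3LYP-D3(BJ)/def2-SVP in the gas phase on the exo ethyl-bearing carbon at carbon path. Then stands a barrier of 8.5 kcal/mol in electronic energy above the separated molecules at B3LYP-D3(BJ)/def2-SVP in the gas phase on the exo ethyl-bearing carbon at oxygen path. The set closes with a barrier of 10.5 kcal/mol in electronic energy above the separated molecules at B3LYP-D3(BJ)/def2-SVP in the gas phase on the endo ethyl-bearing carbon at oxygen path.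

Can the calculation separate the paths? The endo ethyl-bearing carbon at carbon path and the exo ethyl-bearing carbon at oxygen path lie too close to name a winner. The barrier in electronic energy above the separated molecules at ωB97M-V/def2-TZVP//B3LYP-D3(BJ)/def2-SVP in the gas phase of the endo ethyl-bearing carbon at carbon path and that of the exo ethyl-bearing carbon at oxygen path lie 0.5 kcal/mol apart, which counts as about the same. The barrier in electronic energy above the separated molecules at ωB97M-V/def2-TZVP//B3LYP-D3(BJ)/def2-SVP in the gas phase of the endo ethyl-bearing carbon at carbon path and that of the exo ethyl-bearing carbon at carbon path lie 0.9 kcal/mol apart, which counts as about the same. The barrier in electronic energy above the separated molecules at ωB97M-V/def2-TZVP//B3LYP-D3(BJ)/def2-SVP in the gas phase of the endo ethyl-bearing carbon at carbon path lies 3.1 kcal/mol below that of the endo ethyl-bearing carbon at oxygen path. Across the series you have a range of 3.1 kcal/mol between the lowest and the highest value of the barrier in electronic energy above the separated molecules at ωB97M-V/def2-TZVP//B3LYP-D3(BJ)/def2-SVP in the gas phase in the series.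

Do the alkene carbons look alike on the two sides of the fork? On one side the calculation shows C1 with a charge of -0.17 e at the transition state of the endo ethyl-bearing carbon at carbon path and C8 with a charge of 0.09 e. Across the fork stand C8 with a charge of -0.01 e at the transition state of the exo ethyl-bearing carbon at oxygen path and C1 with a charge of -0.07 e.

And the products at the end of each path? In rising order of the reaction energy in electronic energy between the separate, relaxed molecules of the two sides at ωB97M-V/def2-TZVP//B3LYP-D3(BJ)/def2-SVP in the gas phase: the endo ethyl-bearing carbon at oxygen path, -35.9 kcal/mol, and the exo ethyl-bearing carbon at oxygen path, -35.9 kcal/mol, and the endo ethyl-bearing carbon at carbon path, -35.3 kcal/mol, and the exo ethyl-bearing carbon at carbon path, -35.3 kcal/mol, about the same.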